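`CC(N)[CH:9]=[CH2:5].C=[CH:1][O:7]N`

One reactant has a carbon bearing a methyl group and an amino group on the alkene carbon C9, and the other has an amino group on O7, with O7 itself attached to the alkene carbon C1: `CC(N)[CH:9]=[CH2:5].C=[CH:1][O:7]N>>C=[CH:1][CH:9](C(C)N)[CH2:5][O:7]N`. The steps of one class all share one pattern of changing bonds between the same elements; in this step a carbon-carbon bond forms, a carbon-oxygen bond forms, a carbon-oxygen bond breaks and a carbon-carbon double bond becomes a single bond; the members are steps that start from two molecules, taken from a public data set and computed anew. In the steps of one class the same bonds change and the same ones share an atom; the members have at most 10 non-hydrogen atoms. In `[CH2:5]=[CH:9]C(C)N`, C9 bears one hydrogen and C5 is the methylene end of the same double bond. In `C=[CH:1][O:7]N`, C1 bears one hydrogen, its double bond ends in an unlabelled methylene carbon, and O7 links C1 to the amino nitrogen. Neither reactant holds a ring, and no atom carries a formal charge as drawn. C1-O7 breaks. C9-C1 forms, C5-O7 forms, and C9-C5 drops to a single bond. At the saddle point, C1, O7, C5 and C9 make up a ring of four atoms. What is new in the product, `C=[CH:1][CH:9]([CH2:5][O:7]N)C(C)N`, is the branch point at C9, which now bears the vinyl group through C1, the carbon with the methyl and amino groups, and C5. C5 is now a methylene carbon bonded to O7, which still carries its amino group. Geometries from B3LYP-D3(BJ)/def2-SVP; on them electronic energies in the gas phase, barriers from the separated molecules. This step's barrier is 71.0 kcal/mol at M06-2X/def2-TZVP and 69.8 kcal/mol at ωB97M-V/def2-TZVP: it moves by -1.2 kcal/mol. Its class, 179 steps computed alike, has a median of -2.8 kcal/mol for that change, with eight of ten from -4.1 kcal/mol to -1.7 kcal/mol: this step lies over the upper end of that span. Take the barrier at M06-2X/def2-TZVP of a next step computed alike and add the median of its class; the barrier at ωB97M-V/def2-TZVP should lie within 1.3 kcal/mol of that: eight of ten or more of the counted steps lay inside. Left as it stands, this step's 71.0 kcal/mol at M06-2X/def2-TZVP lies 1.2 kcal/mol from its barrier at ωB97M-V/def2-TZVP; with the median added the sum reads 68.2 kcal/mol and misses by 1.6 kcal/mol: outside the allowance; for this one step adding the median widens the miss. The 179 steps counted include this step.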